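Which bonds change in this step? Here is the step: `[Rh+2:3]<-1<-2<-3<-4(<-[cH-]5[cH]1[cH]2[cH]3[cH]45)([O:5]C(C)=[O:1])<-[n:6]1c(c(/C=C/C(c2c(Cl)cc(Cl)cc2)=O)cc(=O)[nH]1)-c1cccc[cH:4]1>>[Rh+2:3]<-1<-2<-3<-45(<-[n:6]6[nH]c(cc(c6-c6cccc[c:4]56)/C=C/C(=O)c5ccc(Cl)cc5Cl)=O)(<-[cH]5[cH]4[cH]1[cH-]2[cH]53)<-[O:5]=C(C)[OH:1]` By the drawing, Rh3-C4 and H4-O1 form, and C4-H4 breaks. The change drawn is a metalation of an aromatic carbon by rhodium, with the proton passed to a bound carboxylate. Arrows mark atoms through which ligands lend electrons to the metal, and neighbouring carbons with arrows are held side-on as one unit. Both energies and geometries rest on a neural network potential, OrbMol v2. At the start Rh3 holds cyclopentadienyl and acetate. The ring nitrogen N6 also sits on the metal, and the aryl group carrying C4 hangs on the ring carbon beside N6. Forming Rh3-C4 therefore closes a ring that runs through N6 and the aryl group. The acetate reaches for H4 with O1, while O5 stays on the metal. The drawing leaves it out, but at the start C4 is in contact with Rh3. The start is the form with one carboxylate arm free, and the cost of getting there from the chelate is not counted. The complex is a singly charged cation, computed without a counterion.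

The forecaster had a note on the starting form, the drawing and the kind of step, and no number. It took the metal for a cationic rhodium centre whose bare cyclopentadienyl ring donated less than a permethylated one, which left the metal electrophilic enough to take up the aryl edge at C4, held near by N6. It judged part of the cost of approach already paid by the contact at the start, and it looked for a moderate barrier. It pictured O1 taking H4 in one concerted, ambiphilic transfer through a cyclic arrangement, with the metal-carbon bond almost made at the transition state and the hydrogen roughly shared, as acetate was only a moderate base and the electrophilic metal did much of the work. It then saw that flattening the aryl and pyridazinone rings for the metallacycle pushed the enone arm against the aryl ring, adding strain to the saddle point and the product, and it raised its barrier a little. For the product it weighed the strong rhodium-aryl bond and the acetic acid kept on through O5 against the lost metal-acetate ion pairing, costly for a cation in the gas phase. These effects seemed to cancel, and it settled on close to thermoneutral, perhaps a little uphill.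

Now for the calculation. OrbMol v2 was fitted to ωB97M-V/def2-TZVPD, and a small network trained at that level on like steps corrected the electronic energies. Keep one caution in view: zero-point energy is missing from the electronic energies, while a hydrogen moves in this step. The scale is gas-phase electronic energy, from the starting form. The step climbs to a saddle point 6.9 kcal/mol above the start. One initial conformer lies behind the barrier. The forecast of 14.0 kcal/mol for the barrier proved 7.1 kcal/mol too high. Counted from the start, the final form is 14.5 kcal/mol lower. On end minus start the forecaster gave 1.0 kcal/mol, which is 15.5 kcal/mol too high.

Turn next to the lengths, starting with the new metal-carbon bond. Rh3-C4 goes from 2.53 Å before the step to 2.20 Å in the transition structure and to 2.02 Å after the step. For Rh3-C4 at the saddle point the guess, 2.20 Å, equals what was computed. Then follow the hydrogen as it leaves C4. C4-H4 is 1.09 Å before the step and 1.28 Å at the saddle. The forecast of 1.35 Å for C4-H4 in the transition structure lay 0.07 Å too long. Its arrival on the acetate completes the transfer. At the saddle point H4-O1 is 1.39 Å, after the step 0.98 Å. The angle C4-H4-O1 measures 167° in the transition state. The remaining contacts on the metal finish the picture. Rh3-O5 is 2.02 Å before the step, 2.06 Å at the saddle and 2.14 Å after the step. Before the step Rh3-N6 is 2.10 Å, at the transition state 2.08 Å, after the step 2.07 Å. The angle O5-Rh3-C4 is 102° in the transition structure. The angle N6-Rh3-C4 passes from 75° at the saddle to 78° after the step.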